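`Oc1nc2ccc(cc2c(O[CH2:4][C@@H:2]2[CH2:5][CH2:8][CH2:3][N:6]([CH3:1])[CH2:7]2)c1-c1cc(cc(c1)C)C)C`

A methyl group, C1, sits on the ring nitrogen N6, and a methylene, C4, on C2 links the ring through an ether oxygen to a quinoline system carrying hydroxyl, methyl and dimethylphenyl groups.

`Oc1nc2ccc(cc2c(O[CH2:4][C@@H:2]2[CH2:5][CH2:8][CH2:3][N:6]([CH3:1])[CH2:7]2)c1-c1cc(cc(c1)C)C)C`

The moving part is the saturated ring C2-C7-N6-C3-C8-C5. The motion is a piperidine ring leaving its chair. The methylene C7 lies between C2 and N6, the ring atoms that carry these groups. Behind the energies and structures stands the neural network potential OrbMol v2.

The forecaster treated the ring much like a plain cyclohexane, finding nothing in the motion that forced a special interaction. Both substituents were taken to lie equatorial in the starting chair, which made that conformer a strain-free reference. The barrier was traced to a half-chair-like passage where several ring torsions approach eclipsing. The lone pair on N6 was thought to soften this cost a little, while the shorter carbon-nitrogen bonds took back part of the gain, leaving a barrier near that of the parent carbocycle or marginally below it. The twist-boat was judged to keep part of its torsional strain and to lie well above the chair, with both substituents roughly pseudo-equatorial and only a faint flagpole-like contact added. The aryl unit beyond C4 and the ether oxygen was considered remote, its hydroxyl unable to reach N6 with ease, and it was granted only a small stabilising effect.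

From the chair the ring passes to a twist-boat. In the chair, C4 on C2 is equatorial and C1 on N6 is equatorial. The potential imitates ωB97M-V in def2-TZVPD. The ring's puckering amplitude goes from 0.57 Å in the chair to 0.59 Å in the transition structure and to 0.78 Å in the twist-boat. At the transition state the sum of the three bond angles at N6 comes to 329°; it is about 330° in the chair and about 335° in the twist-boat. Barriers count from the first minimum, in gas-phase electronic energy. The path crosses a saddle point 11.2 kcal/mol above the start. One starting conformer underlies the barrier. The guess of 10.5 kcal/mol for the barrier came out 0.7 kcal/mol too low. The second minimum sits 6.7 kcal/mol above the first. The guess of 5.5 kcal/mol for the end minus the start came out 1.2 kcal/mol too low. The profile also holds a barrier of 4.5 kcal/mol for the way back. The other chair lies beyond this step and was not calculated.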